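The forecaster saw the two drawn ends of the step, `[H]/N=C1/C[CH2:5][O:3]1>>[H][H].[H]/N=C1/C[C-:5]=[O+:3]1`, together with the bonds that change, and saw no energy, no distance and no bond order. The reactant `[H]/N=C1/C[CH2:5][O:3]1` is a four-membered ring made of one oxygen and three carbons, with an imino group outside the ring on the carbon next to O3. C5 is the ring methylene bonded to O3, and it carries H5a and H5b. In the step C5-H5a breaks and C5-H5b breaks. H5a-H5b forms, and the two hydrogens leave as `[H][H]`. The ring stays closed in `[H]/N=C1/C[C-:5]=[O+:3]1`, where C5 is drawn with a negative formal charge, O3 with a positive one, and a double bond between them. The reacting atoms C5, H5a and H5b make up a ring of three atoms at the transition state.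

The forecaster reasoned that losing both hydrogens from one saturated carbon should be costly, because two carbon-hydrogen bonds are given up for a single hydrogen-hydrogen bond. It reasoned that the neighbouring oxygen would ease the cost by lending a lone pair to the divalent carbon, but that the small ring would work against this help. The forecaster expected the products to lie high above the reactant and inferred that the transition state should therefore look like the products. On the geometry, the forecaster expected the two hydrogens to stand close to their separation in the free molecule. It expected an unsymmetrical departure, in which one hydrogen would be further out than the other, and guessed that C5-H5b would be stretched well beyond an ordinary single bond.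

The geometry of the saddle point comes next. At the start the calculation gives a C5-H5a distance of 1.10 Å at the reactant end of the path and a C5-H5b distance of 1.10 Å. At the saddle point it gives lengths of 0.95 Å for H5a-H5b and 1.85 Å for C5-H5a and 1.27 Å for C5-H5b at the transition state, and for the free hydrogen molecule an H5a-H5b distance of 0.76 Å at the product end of the path. For the two bonds from carbon to hydrogen, C5-H5b at the transition state, 1.27 Å, is shorter than C5-H5a, 1.85 Å.

How far each bond has changed is a question for the bond orders; the bond orders are of Wiberg's kind, in the IAO basis and the charges are IAO charges, at B3LYP-D3(BJ)/def2-SVP. By this measure the bond order of C5-H5a at the transition state, 0.50, is smaller than that of C5-H5b, 0.56, and the calculation finds a bond order of 0.39 for H5a-H5b at the transition state. For the link between carbon and oxygen it gives a bond order of 1.14 for C5-O3. Averaged over the bonds, the three forming and breaking bonds have made 43% of their change in bond order on average. The calculation also gives a synchronicity of 0.95 at the transition state, and the path has a single stage.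

For the energies, the level is ωB97M-V/def2-TZVP//B3LYP-D3(BJ)/def2-SVP in the gas phase and the energies are given in electronic energy, unless something else is named; a barrier is counted from the minimum at the reactant end of the path. The calculation gives a 98.3 kcal/mol barrier in electronic energy above the minimum at the reactant end of the path at ωB97M-V/def2-TZVP//B3LYP-D3(BJ)/def2-SVP in the gas phase. For the whole step it gives a reaction energy of 81.5 kcal/mol in electronic energy between the minima at the two ends of the path at ωB97M-V/def2-TZVP//B3LYP-D3(BJ)/def2-SVP in the gas phase.

The verdicts can now be taken guess by guess. On the height of the climb, the blind forecast of 88.0 kcal/mol for the barrier in electronic energy above the minimum at the reactant end of the path at ωB97M-V/def2-TZVP//B3LYP-D3(BJ)/def2-SVP in the gas phase came out 10.3 kcal/mol too low. On the place of the saddle point along the path, the blind forecast that the transition state would be late does not hold: the transition state is central. On the new bond, the blind forecast of 0.95 Å for H5a-H5b at the transition state came out exactly right, which counts as a hit. On the chosen bond from carbon to hydrogen, the forecast of 1.45 Å for C5-H5b came out 0.18 Å too long.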